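Here is the step as drawn: `C/[N+:1]([CH2-:6])=[CH:5]\c1ccccc1.Cl[C:2]#[CH:9]>>C[N:1]1[CH2:6][CH:9]=[C:2](Cl)[C@@H:5]1c1ccccc1`. The forecaster thought straight away of a five-membered ring closing across the triple bond. I will read the same drawing now. The step drawn here, read from left to right, is a 1,3-dipolar cycloaddition of an azomethine ylide to an alkyne. Partner A is `[CH2-:6]/[N+:1](C)=[CH:5]/c1ccccc1`, which bears N1, C5 and C6, and partner B is `[CH:9]#[C:2]Cl`, which bears C2 and C9.

I start with the atoms. N1 bears a methyl group, a formal plus charge and two carbons, C5 and C6. C5 bears the phenyl group. C6 is a bare methylene end with a formal minus charge. C2 bears the chlorine and C9 bears a hydrogen. Two bonds must form: C5-C2 and C6-C9. C5-N1 is drawn double, and in the product it drops to a single bond. The triple bond between C2 and C9 is drawn double in the product. The new ring holds N1, C5, C2, C9 and C6.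

Now I retrace the forecast. The forecaster reasoned that two new bonds with none broken would make the step strongly exothermic. The forecaster concluded that the transition state should be early. The forecaster judged that C6 would be the more nucleophilic and more exposed end of partner A. It reasoned that the phenyl group on C5 would take up some of the charge. The forecaster argued that the chlorine would leave C9 as the more electrophilic carbon of partner B. The forecaster expected C6-C9 to be the best match and the more advanced bond. C5-C2 should trail, with a noticeably longer distance at the transition state. The forecaster thought that this ylide would be a reactive partner. It reasoned that the phenyl group and the limited activation of the alkyne would keep the step from being very fast.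

I turn to the calculation and commit to the saddle point. The optimised structure has a single imaginary frequency of 266i cm-1. The path runs in one stage.

I take the contact at C5 now. The structure shows a C5-C2 distance of 2.58 Å at the transition state. The forecast of 2.50 Å for C5-C2 proved 0.08 Å too short, which counts as a hit. On the methylene end, the same structure has a C6-C9 distance of 2.56 Å. The forecast of 2.22 Å for C6-C9 proved 0.34 Å too short. I check the closed ring. It has a C5-C2 distance of 1.51 Å at the product end of the path and a C6-C9 distance of 1.50 Å.

How far have the bonds come? The charges are IAO charges and the bond orders are of Wiberg's kind, in the IAO basis, at B3LYP-D3(BJ)/def2-SVP. For the two new bonds I read a bond order of 0.15 for C5-C2 at the transition state and a bond order of 0.18 for C6-C9. The two bonds of the starting partners stand at a bond order of 1.30 for C5-N1 and a bond order of 2.63 for C2-C9. On average the two forming bonds stand at 15% of their change in bond order. The blind forecast that the transition state would be early holds: the transition state is early.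

Charge moves between the partners as well. Partner A has given up 0.13 e of charge at the transition state, and partner B has taken up 0.13 e of charge at the transition state.

Now the energies. The setting, unless another is named: free energy (harmonic, 1 M), ωB97M-V/def2-TZVP//B3LYP-D3(BJ)/def2-SVP, the gas phase, with a barrier measured from the complex of the two partners. Bending the partners into shape comes at a price. The electronic distortion energy of partner B at B3LYP-D3(BJ)/def2-SVP in the gas phase, 6.3 kcal/mol, is larger than that of partner A, 2.9 kcal/mol. Against that price I set an electronic interaction energy of -12.4 kcal/mol between the two distorted partners at the transition state at B3LYP-D3(BJ)/def2-SVP in the gas phase. For the whole step I write down a reaction energy of -83.4 kcal/mol in free energy (harmonic, 1 M) between the minima at the two ends of the path at ωB97M-V/def2-TZVP//B3LYP-D3(BJ)/def2-SVP in the gas phase.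

One number remains, the climb from the complex. The calculation gives a 6.1 kcal/mol barrier in free energy (harmonic, 1 M) above the complex of the two partners at ωB97M-V/def2-TZVP//B3LYP-D3(BJ)/def2-SVP in the gas phase. The blind forecast of 16.0 kcal/mol for the barrier in free energy (harmonic, 1 M) above the complex of the two partners at ωB97M-V/def2-TZVP//B3LYP-D3(BJ)/def2-SVP in the gas phase proved 9.9 kcal/mol too high.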